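Which groups stand on the reacting atoms of `CC[C:4]([CH:2]=[CH2:7])=[CH2:8].C[C:9]([N+](=O)[O-])=[CH2:6]>>CC[C:4]1=[CH:2][CH2:7][CH2:6][C@@:9](C)([N+](=O)[O-])[CH2:8]1`? C9 carries a methyl group and a nitro group, and C6, the other end of its double bond, is a bare methylene end. In the second molecule C4 bears an ethyl group. C7 and C8 are methylene ends, and C2 carries one hydrogen between C4 and C7.

What must change? C7-C6 forms and C8-C9 forms, so a ring of six atoms closes. C2-C4 rises to a double bond. C7-C2 drops to a single bond, C4-C8 drops to a single bond and C6-C9 drops to a single bond. As drawn, from left to right, this step is a Diels-Alder reaction.

How high should the climb be, seen from the structures alone? The forecaster reasoned that the nitro group would lower the barrier against an unactivated alkene. It expected the methyl group on C9 to make that carbon harder to reach and to push the barrier up a bit.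

How far down should the step lead? The forecaster reasoned that two pi bonds would give way to two new single bonds. It expected the quaternary carbon to add some cost, but it still expected a strongly downhill step.

What does the climb come to? Here the level is ωB97M-V/def2-TZVP//B3LYP-D3(BJ)/def2-SVP in the gas phase, energies are told in electronic energy and a barrier is measured from the separated molecules, save where something else is named. The calculation finds a 16.4 kcal/mol barrier in electronic energy above the separated molecules at ωB97M-V/def2-TZVP//B3LYP-D3(BJ)/def2-SVP in the gas phase. The blind forecast of 19.0 kcal/mol for the barrier in electronic energy above the separated molecules at ωB97M-V/def2-TZVP//B3LYP-D3(BJ)/def2-SVP in the gas phase came out 2.6 kcal/mol too high.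

Does the count have to begin at the separated molecules? The two partners also meet in a complex, a minimum of its own at the reactant end of the path. The saddle point has a 20.2 kcal/mol barrier in electronic energy above the complex of the two partners at ωB97M-V/def2-TZVP//B3LYP-D3(BJ)/def2-SVP in the gas phase. Counted from the complex of the two partners the barrier in electronic energy at B3LYP-D3(BJ)/def2-SVP in the gas phase is 5.5 kcal/mol higher than counted from the separated molecules. One caution: in a basis of this size each partner borrows the other's basis functions once the two are close, which lowers the complex and the transition state by a few kcal/mol against the separated molecules (basis-set superposition).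

What happens when the structures stay fixed and only the method of the energy changes? One set of structures, the saddle point and the minima on both sides as optimised at B3LYP-D3(BJ)/def2-SVP, gives a barrier in electronic energy above the separated molecules in the gas phase of 8.7 kcal/mol at B3LYP-D3(BJ)/def2-SVP, 18.5 kcal/mol at B3LYP/6-31G(d), 8.1 kcal/mol at B3LYP-D3(BJ)/6-31G(d), 15.5 kcal/mol at M06-2X/def2-TZVP and 16.4 kcal/mol at ωB97M-V/def2-TZVP.

How large is each shift against the level of the geometry? Going from B3LYP-D3(BJ)/def2-SVP to B3LYP/6-31G(d)//B3LYP-D3(BJ)/def2-SVP, in electronic energy in the gas phase, raises the barrier, counted from the separated molecules, by 9.8 kcal/mol. Going from B3LYP-D3(BJ)/def2-SVP to M06-2X/def2-TZVP//B3LYP-D3(BJ)/def2-SVP, in electronic energy in the gas phase, raises the barrier, counted from the separated molecules, by 6.8 kcal/mol. Going from B3LYP-D3(BJ)/def2-SVP to B3LYP-D3(BJ)/6-31G(d)//B3LYP-D3(BJ)/def2-SVP, in electronic energy in the gas phase, moves the barrier, counted from the separated molecules, by 0.6 kcal/mol: the two values count as about the same.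

Where does the step lead? The blind forecast of -40.0 kcal/mol for the reaction energy in electronic energy between the separate, relaxed molecules of the two sides at ωB97M-V/def2-TZVP//B3LYP-D3(BJ)/def2-SVP in the gas phase came out 10.9 kcal/mol too high. The step shows a -50.9 kcal/mol reaction energy in electronic energy between the separate, relaxed molecules of the two sides at ωB97M-V/def2-TZVP//B3LYP-D3(BJ)/def2-SVP in the gas phase. The path has a -47.0 kcal/mol reaction energy in electronic energy between the minima at the two ends of the path at ωB97M-V/def2-TZVP//B3LYP-D3(BJ)/def2-SVP in the gas phase. The geometry optimisation gives a -44.6 kcal/mol reaction energy in electronic energy between the minima at the two ends of the path at B3LYP-D3(BJ)/def2-SVP in the gas phase.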